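`C[N:1]=[N+:5]=[N-:9].c1coc([C:4]#[CH:2])n1>>C[n:1]1[n:5][n:9][c:4](-c2ncco2)[cH:2]1`

`C[N:1]=[N+:5]=[N-:9].FC(F)[C:4]#[CH:2]>>C[n:1]1[n:5][n:9][c:4](C(F)F)[cH:2]1`

The two reactions drawn here belong to one class: read from left to right, each is a 1,3-dipolar cycloaddition of an azide to an alkyne.

Both reactions start from the same azide, methyl azide: a chain of three nitrogens, N1, N5 and N9, with the methyl carbon on N1. Both alkynes are terminal. C2 carries a hydrogen, and C4 carries the group that tells the oxazol-2-yl member from the difluoromethyl member. In either reaction the two ends of the azide meet the two ends of the alkyne. N1-C2 forms and N9-C4 forms, two new bonds that close a ring. Nothing breaks away from either molecule, and every atom of the azide and the alkyne stays in the product. The one change is the group on C4. In the oxazol-2-yl member it is a five-membered ring of three carbons, one oxygen and one nitrogen, joined to C4 through the carbon between its oxygen and its nitrogen. In the difluoromethyl member it is a single carbon with two fluorines and a hydrogen. Either way the group stands directly on C4, an atom that takes on a new bond. Each product is a triazole, a five-membered ring running N1, N5, N9, C4, C2, with the methyl on N1, a hydrogen on C2 and the varied group on C4.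

One set of geometries, from the gas phase, serves both media; either member's barrier starts from the separated molecules; the numbers compared are electronic energies at B3LYP-D3(BJ)/def2-SVP; a gap is called only where it is larger than 1.0 kcal/mol. In the gas phase one finds a barrier of 13.6 kcal/mol for the oxazol-2-yl member and of 11.8 kcal/mol for the difluoromethyl member; the gap is 1.8 kcal/mol, and the lower barrier is the difluoromethyl member's. The oxazol-2-yl member comes to a barrier of 14.2 kcal/mol in a conductor-like polarizable continuum model of acetonitrile, the difluoromethyl member to one of 13.0 kcal/mol, a gap of 1.2 kcal/mol with the difluoromethyl member as the lower. The oxazol-2-yl member's barrier moves by +0.6 kcal/mol from the gas phase to the conductor-like model of acetonitrile, the difluoromethyl member's by +1.2 kcal/mol; taken as the difluoromethyl member's barrier less the oxazol-2-yl member's, the gap is -1.8 kcal/mol in the gas phase and -1.2 kcal/mol in the conductor-like model of acetonitrile, a move of 0.6 kcal/mol. For the 420 pairs counted in this class, which 327 reactions make up, a gap moves by 0.3 kcal/mol in the median where a barrier moves by 2.0 kcal/mol (sizes alone), and by 0.8 kcal/mol or less in eight pairs of ten; the order that is called in the gas phase, in 226 pairs, stands in the conductor-like model of acetonitrile in 185, is turned round in none and is too close to call in 41; this pair is one of those counted. As for a further pair of this class, the gap in the conductor-like model of acetonitrile is estimated as the gap in the gas phase, plus or minus 0.8 kcal/mol in eight cases of ten; against a gap's 0.3 kcal/mol, a barrier's own median move is 2.0 kcal/mol: twice as much or more; the 0.8 kcal/mol comes from the spread of the gaps' moves and holds nothing of the error of the continuum model. For this pair the gap's move is 0.6 kcal/mol: within the 0.8 kcal/mol of eight in ten; the order of the two holds, with the difluoromethyl member the lower in the gas phase as in the conductor-like model of acetonitrile.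

How often such an estimate holds was counted on some computed cases of the class; for further cases it may hold less often.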